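Question: how high is the barrier, and what does the transition state look like, when `C[C:4](=[O:2])O` and `C[CH2:9][N:7]=O` combine in one step to give `CCOC(C)(O)N=O`?

The forecaster thought at once of two weak partners made to trade bonds around a small ring. As drawn, N7-C4 forms, C9-O2 forms, C9-N7 breaks, and the reacting atoms O2, C4, N7 and C9 close a ring of four atoms at the saddle point. The forecaster reasoned that a saturated carbon handed from one heteroatom to another inside so tight an arrangement would have poor overlap. It reasoned that the carbonyl oxygen of the acid would be a feeble nucleophile, and that the nitroso nitrogen would be a reluctant one toward a carbonyl carbon. The forecaster judged that the group departing from the transferred carbon would not be a stabilised anion. For these reasons a very high barrier was expected. On geometry, the forecaster pictured both new bonds as partly made to a like extent, and it expected each to stand well beyond its final length. The forecaster argued that the bond to the transferred carbon should be the longer of the two, since that carbon was thought to be the least willing participant. The forecaster assumed a product that would not lie below the reactants, and it concluded that the saddle point should sit in the middle of the path.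

Now the calculation, beginning with names: partner A is `C[C:4](=[O:2])O`, which bears O2 and C4, and partner B is `C[CH2:9][N:7]=O`, which bears N7 and C9. The geometry of the saddle point comes before any energy. At the carbonyl carbon the optimised structure has an N7-C4 distance of 1.61 Å at the transition state, against an N7-C4 distance of 1.53 Å at the product end of the path. The blind forecast of 1.95 Å for N7-C4 at the transition state came out 0.34 Å too long. At the transferred carbon the new contact shows a C9-O2 distance of 2.08 Å, while the old one has stretched to a C9-N7 distance of 2.17 Å. For the oxygen contact, the forecast of 2.05 Å for C9-O2 came out 0.03 Å too short, which counts as a hit.

How far has each bond come? One convention is needed here: bond orders are Wiberg bond orders in the IAO basis, at B3LYP-D3(BJ)/def2-SVP. By that count N7-C4 stands at 80% of its change in bond order at the transition state, and C9-O2 stands at 40% of its change in bond order. The two new bonds are thus less evenly made than the forecaster pictured, with N7-C4 ahead. For the breaking bond, C9-N7 stands at 64% of its change in bond order. Over the set, on average the three forming and breaking bonds stand at 62% of their change in bond order. As to where the saddle point lies on the path, the blind forecast that the transition state would be central does not hold: this is a late transition state.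

The energy remains, and its convention is stated once: unless something else is named, an energy here is an electronic energy at ωB97M-V/def2-TZVP on geometries from B3LYP-D3(BJ)/def2-SVP in the gas phase, and a barrier is counted from the complex of the two partners. The two ends of the path are separated by a reaction energy in electronic energy between the minima at the two ends of the path at ωB97M-V/def2-TZVP//B3LYP-D3(BJ)/def2-SVP in the gas phase that comes to 18.2 kcal/mol. The cost of reaching the ring can be split between the molecules: the 26.1 kcal/mol of electronic energy to distort partner A, the 39.2 kcal/mol of electronic energy to distort partner B and the electronic interaction energy of -9.2 kcal/mol between them add up to the barrier of 56.1 kcal/mol in electronic energy above the separated molecules at B3LYP-D3(BJ)/def2-SVP in the gas phase. The climb itself comes out as a 68.9 kcal/mol barrier in electronic energy above the complex of the two partners at ωB97M-V/def2-TZVP//B3LYP-D3(BJ)/def2-SVP in the gas phase. The blind forecast of 58.0 kcal/mol for the barrier in electronic energy above the complex of the two partners at ωB97M-V/def2-TZVP//B3LYP-D3(BJ)/def2-SVP in the gas phase came out 10.9 kcal/mol too low.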